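Question: in `COC(=O)[C:4]1=[C:2](Oc2ccccc2)[CH2:6][S:8](=O)(=O)[CH2:7]1>>COC(=O)[C:4]([C:2](Oc1ccccc1)=[CH2:6])=[CH2:7].O=[S:8]=O`, which bonds are broken, which change between single and double, and what do the atoms at those bonds carry?

The bonds to be broken are C6-S8 and C7-S8. As drawn, from left to right, this step is a cheletropic loss of sulfur dioxide from a 3-sulfolene to a diene.

The reactant `COC(=O)[C:4]1=[C:2](Oc2ccccc2)[CH2:6][S:8](=O)(=O)[CH2:7]1` is a five-membered ring of C2, C4, C7, S8 and C6. C2 and C4 are joined by the ring's carbon-carbon double bond, and neither of them bears a hydrogen. C6 and C7 are methylene carbons: C6 links C2 to S8, and C7 links C4 to S8. S8 carries two oxygen atoms outside the ring, each through a double bond. On C2 stands a phenoxy group, whose oxygen joins C2 to a phenyl ring. On C4 stands a methyl ester group, attached through its carbonyl carbon.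

The ring opens at S8, with C6-S8 and C7-S8 both lost in the same step. The drawing shows no bond between atoms that are unbonded in the reactant. Two molecules stand on the product side. One is `O=[S:8]=O`, sulfur dioxide, in which S8 and its two oxygen atoms are bound to no carbon. The other is the diene `[CH2:6]=[C:2](Oc1ccccc1)[C:4](=[CH2:7])C(=O)OC`, whose four-carbon chain runs C6, C2, C4, C7, with C6 and C7 as its methylene ends. In this chain C6-C2 rises to a double bond, C4-C7 rises to a double bond, and C2-C4 drops to a single bond.

A reaction energy is the difference between the separate, relaxed molecules of the two sides; one set of geometries, optimised at B3LYP-D3(BJ)/def2-SVP, serves both levels; the comparison is of electronic energies in the gas phase. At B3LYP/def2-SVP this step's reaction energy is 0.0 kcal/mol; at B3LYP-D3(BJ)/def2-SVP it is 9.9 kcal/mol: a shift of +9.9 kcal/mol. In this class, with 493 steps counted, the median shift is +7.6 kcal/mol and eight of ten fall between +6.3 kcal/mol and +10.1 kcal/mol; this step, one of those counted, lies inside that span. For a further step of this class, the estimate of the reaction energy at B3LYP-D3(BJ)/def2-SVP is the value at B3LYP/def2-SVP plus 7.6 kcal/mol, usually to within 2.5 kcal/mol, that span's farthest reach from its median; the margin tells how well the one level can stand in for the other in this class, not how accurate either is. On this step: 0.0 kcal/mol plus 7.6 kcal/mol gives 7.6 kcal/mol, where B3LYP-D3(BJ)/def2-SVP gives 9.9 kcal/mol, a gap of 2.3 kcal/mol, inside the margin.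

How often such an estimate holds was counted on some computed cases of the class; for further cases it may hold less often.

For steps of this kind the more reliable ωB97M-V/def2-TZVP puts the reaction energy about 9 kcal/mol higher than B3LYP-D3(BJ)/def2-SVP does, which would make it about +19 kcal/mol for this step.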